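`Cl[C:5]1=[CH:3]C[CH:1]=[CH:8]1.N#C[C:2]#[CH:9]`

Which bonds have to be made here, and which have to change? You find C3-C9 and C1-C2 as the new ones in the reaction as drawn: `Cl[C:5]1=[CH:3]C[CH:1]=[CH:8]1.N#C[C:2]#[CH:9]>>N#C[C:2]1=[CH:9][C@@H:3]2C[C@H:1]1[CH:8]=[C:5]2Cl`. As drawn, from left to right, this step is a Diels-Alder reaction with an alkyne as the dienophile.

Take the molecules in turn. What is the diene? It is `Cl[C:5]1=[CH:3]C[CH:1]=[CH:8]1`, a five-membered carbon ring whose methylene carbon stands between C1 and C3. The ring holds the double bonds C3-C5 and C1-C8, linked by the single bond C5-C8. Where is the chlorine? On C5, an inner carbon of the diene, bonded to the end carbon C3. The other inner carbon, C8, bears a hydrogen, and so do the end carbons C3 and C1. What is the partner? It is `[CH:9]#[C:2]C#N`, with a cyano group on the alkyne carbon C2 and a hydrogen on the alkyne carbon C9.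

Now count the changes. Two bonds form: C3-C9 joins one end of the diene to the alkyne carbon with the hydrogen, and C1-C2 joins the other end to the alkyne carbon with the cyano group. No bond breaks. C3-C5 drops to a single bond, and so does C8-C1, while C5-C8 rises to a double bond. C9-C2, a triple bond in the alkyne, becomes a double bond. At the saddle point the reacting atoms form a ring of six atoms: C3, C9, C2, C1, C8 and C5.

What is new in `N#C[C:2]1=[CH:9][C@@H:3]2C[C@H:1]1[CH:8]=[C:5]2Cl`? A bicyclic skeleton: the methylene carbon now bridges C1 and C3, and each of these two carbons bears one hydrogen and three carbons. The chlorine remains on C5 and the cyano group on C2.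

Geometries from B3LYP-D3(BJ)/def2-SVP; on them electronic energies in the gas phase, barriers from the separated molecules. At B3LYP-D3(BJ)/def2-SVP this step's barrier is 9.9 kcal/mol, at B3LYP-D3(BJ)/def2-TZVP 12.7 kcal/mol: a move by +2.8 kcal/mol. Eight of ten of the 78 steps of its class computed alike show a move between +1.6 kcal/mol and +3.1 kcal/mol, with a median of +2.5 kcal/mol: this step lies inside that span. Add the class's median to a barrier at B3LYP-D3(BJ)/def2-SVP: in eight of ten or more of these steps the sum lay within 0.9 kcal/mol of the barrier at B3LYP-D3(BJ)/def2-TZVP; on a next step of the class allow for as much. On this step itself 9.9 kcal/mol with the median added gives 12.4 kcal/mol, 0.3 kcal/mol from the 12.7 kcal/mol at B3LYP-D3(BJ)/def2-TZVP: within that allowance; taken as it is, the barrier at B3LYP-D3(BJ)/def2-SVP misses that at B3LYP-D3(BJ)/def2-TZVP by 2.8 kcal/mol; this step is itself among the 78 steps counted.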